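In `C1CC1[N+:8](=[CH2:4])[O-:5].CC[C:6](C)=[CH2:3]>>CC[C@:6]1(C)[O:5][N:8](C2CC2)[CH2:4][CH2:3]1` the dipole carries its varied group on N8, the atom between the methylene carbon C4 and the oxygen O5, while the alkene has an unsubstituted methylene end at C3 and a methyl and an ethyl group on C6. All four members share this arrangement. The two new bonds C4-C3 and O5-C6 form, and the reacting atoms make a ring of five atoms at the transition state. C4-N8 drops to a single bond, and C3-C6 drops to a single bond.

The one difference lies on N8, the atom bonded to both C4 and O5. In `[CH2:4]=[N+:8]([O-:5])C1CC1` a carbon of the cyclopropyl ring is bonded to N8. In `[CH2:4]=[N+:8]([O-:5])CC`, `C=CC[N+:8](=[CH2:4])[O-:5]` and `[CH2:4]=[N+:8]([O-:5])CC(=O)OC` a methylene carbon is bonded to N8 instead. That methylene carries a methyl group in the ethyl member, a vinyl group in the allyl member and the ester group in the (methoxycarbonyl)methyl member.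

The forecaster reasoned that the filled orbital of the alkene would interact mainly with the empty orbital of the dipole. The forecaster reasoned that a group on N8 pulling electron density out of the dipole should lower the barrier. The ester group one carbon away from N8 was expected to pull hardest and give the lowest barrier. The forecaster reasoned that the allyl group would pull mildly and stand below ethyl. A small pull was expected from the cyclopropyl ring through the s-character of its exocyclic bonds, and that pull would place it just above allyl. The plain saturated ethyl group should give the highest barrier of the four.

The question now is how high each barrier stands. The level is ωB97M-V/def2-TZVP//B3LYP-D3(BJ)/def2-SVP in the gas phase, the energies are given in electronic energy and a barrier is counted from the separated molecules, unless something else is named. Each member's transition state is the endo one; the exo paths are not compared here. Concerning the four barriers, the blind forecast that the barriers would rise in the order the (methoxycarbonyl)methyl member, the allyl member, the cyclopropyl member and the ethyl member does not hold: in rising order of the barrier in electronic energy above the separated molecules at ωB97M-V/def2-TZVP//B3LYP-D3(BJ)/def2-SVP in the gas phase: the (methoxycarbonyl)methyl member, 11.3 kcal/mol; the ethyl member, 13.6 kcal/mol, and the allyl member, 13.9 kcal/mol, about the same; the cyclopropyl member, 15.8 kcal/mol. The calculation spreads the four members over a range of 4.5 kcal/mol between the lowest and the highest value of the barrier in electronic energy above the separated molecules at ωB97M-V/def2-TZVP//B3LYP-D3(BJ)/def2-SVP in the gas phase in the series.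

Does the energy of the whole reaction change from member to member as well? In the calculation, in rising order of the reaction energy in electronic energy between the separate, relaxed molecules of the two sides at ωB97M-V/def2-TZVP//B3LYP-D3(BJ)/def2-SVP in the gas phase: the (methoxycarbonyl)methyl member, -39.4 kcal/mol; the allyl member, -36.8 kcal/mol, and the cyclopropyl member, -36.2 kcal/mol, and the ethyl member, -35.8 kcal/mol, about the same.

The transition states come next. By bond order is meant the Wiberg bond order in the IAO basis, at B3LYP-D3(BJ)/def2-SVP. The transition state is early in all four members. By that measure, the two forming bonds have made 36% of their change in bond order on average at the transition state of the cyclopropyl member, and the two forming bonds have made 36% of their change in bond order on average at the transition state of the ethyl member. In the remaining pair, the two forming bonds have made 36% of their change in bond order on average at the transition state of the allyl member, and the two forming bonds have made 34% of their change in bond order on average at the transition state of the (methoxycarbonyl)methyl member. Resolved into the two bonds, C4-C3 stands at 40% of its change in bond order at the transition state of the cyclopropyl member, and O5-C6 stands at 32% of its change in bond order. For the ester-bearing group, C4-C3 stands at 38% of its change in bond order at the transition state of the (methoxycarbonyl)methyl member, and O5-C6 stands at 30% of its change in bond order.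

The geometry offers one distance to look at. The optimised structures have an O5-C6 distance of 2.18 Å at the transition state of the cyclopropyl member and an O5-C6 distance of 2.20 Å at the transition state of the ethyl member. Beside these stand an O5-C6 distance of 2.18 Å at the transition state of the allyl member and an O5-C6 distance of 2.22 Å at the transition state of the (methoxycarbonyl)methyl member.

How evenly do the two new bonds change? The calculation assigns a synchronicity of 0.90 at the transition state of the cyclopropyl member and a synchronicity of 0.89 at the transition state of the ethyl member. The other two structures have a synchronicity of 0.88 at the transition state of the allyl member and a synchronicity of 0.89 at the transition state of the (methoxycarbonyl)methyl member.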